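What does exchanging one aryl group on nitrogen do to the barrier for moving a hydrogen from boron to carbon?

The 3-chlorophenyl member reacts as `C[BH-:5](C)[N+:9](c1cccc(Cl)c1)=[CH2:2]>>C[B:5](C)[N:9](c1cccc(Cl)c1)[CH3:2]`, and the 2-methoxyphenyl member as `COc1ccccc1[N+:9]([BH-:5](C)C)=[CH2:2]>>COc1ccccc1[N:9]([B:5](C)C)[CH3:2]`. In both, N9 is bonded to B5, to the methylene carbon C2 and to the aryl ring. B5 carries two methyl groups and H5. H5 passes from B5 to C2: B5-H5 breaks, H5-C2 forms, and C2-N9 drops to a single bond.

Only the aryl group on N9 differs. In one member a chlorine stands meta to the ring carbon bonded to N9; in the other a methoxy group stands ortho to it. N9 is the atom between the two ends of the shift, so the varied group sits next to both B5 and C2, on the atom that links them. Does the barrier respond to this exchange? Do the reacting bonds at the transition state respond? Does the end of the step?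

Start with the barrier. For all energies here, the setting, unless another is named: electronic energy, ωB97M-V/def2-TZVP//B3LYP-D3(BJ)/def2-SVP, the gas phase, with a barrier measured from the reactant at its lowest located minimum. In the calculation, going from the 3-chlorophenyl member to the 2-methoxyphenyl member raises the barrier in electronic energy above the reactant at its lowest located minimum at ωB97M-V/def2-TZVP//B3LYP-D3(BJ)/def2-SVP in the gas phase by 1.8 kcal/mol, from 24.9 kcal/mol to 26.7 kcal/mol.

Now the transition state of each member. The charges are IAO charges and the bond orders are of Wiberg's kind, in the IAO basis, at B3LYP-D3(BJ)/def2-SVP. The aryl group stands on N9, and N9 is bonded to B5. The bond to ask about next is B5-H5, then H5-C2. How long is each at the saddle point, and what charge sits on B5, H5 and C2, the atoms that take part in the shift? For these quantities, the two members are about the same in the H5-C2 distance, the B5-H5 distance, the charge on B5, the charge on H5 and the charge on C2, all at the transition state.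

Where on the path does the saddle point lie? Here, the transition state is early in both members.

Then the end of the step. In each product, C2 has become a methyl carbon on N9, and B5 holds its two methyl groups and N9. How do the two products compare with their reactants? For this pair, the reaction energy in electronic energy between the reactant and the product, each at its lowest located minimum at ωB97M-V/def2-TZVP//B3LYP-D3(BJ)/def2-SVP in the gas phase for the 3-chlorophenyl member, -38.5 kcal/mol, and that for the 2-methoxyphenyl member, -38.3 kcal/mol, are about the same.

One question remains: what does the pair show at the level used for the geometries? There, the barrier in electronic energy above the reactant at its lowest located minimum at B3LYP-D3(BJ)/def2-SVP in the gas phase for the 2-methoxyphenyl member, 25.8 kcal/mol, is higher than that for the 3-chlorophenyl member, 24.6 kcal/mol.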